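Start with what you can read off the drawing. In `CC[C:5]#[N+:9][O-:2]` an ethyl group sits on C5, and C5 is linked through the positively charged N9 to O2, which carries the negative charge. In `CO[C:6]#[C:1]C` the triple bond runs from C6, which bears a methoxy group, to C1, which bears a methyl group. Put the two side by side and you have the step: `CC[C:5]#[N+:9][O-:2].CO[C:6]#[C:1]C>>CC[c:5]1[n:9][o:2][c:6](OC)[c:1]1C`. The step drawn here, read from left to right, is a 1,3-dipolar cycloaddition of a nitrile oxide to an alkyne.

What has to happen? Two bonds form, C5-C1 and O2-C6. Look at the product and you see a five-membered ring of C5, N9, O2, C6 and C1. In that ring the ethyl group stands on C5, the methyl group on C1 beside it, and the methoxy group on C6, the ring carbon bonded to O2. C5-N9 and C1-C6, both triple as drawn in the reactants, stand inside that ring in the product. At the saddle point between the two sides, the reacting atoms form a ring of five atoms.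

The saddle point and the minima on both sides were optimised at B3LYP-D3(BJ)/def2-SVP in gas phase. Every other level here is a single point on those geometries. So you have two questions. How high is the barrier at the level that found the saddle point? And what do the other levels give for it, and for the reaction energy?

What follows is electronic energy at B3LYP-D3(BJ)/def2-SVP in the gas phase, with each barrier counted from the separated molecules, wherever nothing else is named.

Take the geometry's own level. The calculation gives a 10.8 kcal/mol barrier at B3LYP-D3(BJ)/def2-SVP in the gas phase, in electronic energy, above the separated molecules. And the step as a whole? It comes out with a -88.9 kcal/mol reaction energy at B3LYP-D3(BJ)/def2-SVP in the gas phase, in electronic energy, between the separate, relaxed molecules of the two sides.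

Now change the level. What does M06-2X/6-31G(d) give you? Its single points show a 14.8 kcal/mol barrier at M06-2X/6-31G(d)//B3LYP-D3(BJ)/def2-SVP in the gas phase, in electronic energy, above the separated molecules. For the whole step they give a -95.9 kcal/mol reaction energy at M06-2X/6-31G(d)//B3LYP-D3(BJ)/def2-SVP in the gas phase, in electronic energy, between the separate, relaxed molecules of the two sides. In electronic energy in the gas phase, the change from B3LYP-D3(BJ)/def2-SVP to M06-2X/6-31G(d)//B3LYP-D3(BJ)/def2-SVP raises the barrier, counted from the separated molecules, by 4.0 kcal/mol.

Ask the same two things once more. The saddle point now carries a 14.0 kcal/mol barrier at PBE0-D3(BJ)/def2-TZVP//B3LYP-D3(BJ)/def2-SVP in the gas phase, in electronic energy, above the separated molecules. The step as a whole carries a -92.1 kcal/mol reaction energy at PBE0-D3(BJ)/def2-TZVP//B3LYP-D3(BJ)/def2-SVP in the gas phase, in electronic energy, between the separate, relaxed molecules of the two sides. In electronic energy in the gas phase, the change from B3LYP-D3(BJ)/def2-SVP to PBE0-D3(BJ)/def2-TZVP//B3LYP-D3(BJ)/def2-SVP raises the barrier, counted from the separated molecules, by 3.2 kcal/mol.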